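On seeing `N[N:2](N)/[N:9]=[CH:7]\[O:5][CH3:3]>>N[N+:2](N)(/[N:9]=[CH:7]\[O-:5])[CH3:3]` the forecaster thought of a methyl group handed across a short chain from O5 to N2. Let us follow that reasoning on the board. It reasoned that the carbon-nitrogen double bond held O5 and N2 on the same side. A cyclic arrangement that includes C3 would then carry the transfer. The forecaster assumed that a methyl carbon in transfer wanted the incoming nitrogen and the departing oxygen opposite each other. It argued that the ring could not open that angle fully. The transition state should then be bent at C3. That bend should push the barrier above that of an unconstrained displacement at a methyl group.

Next we take the forecaster's view of the charges. The forecaster judged that a neutral molecule would pay heavily to become a positive centre at N2 and a negative oxygen at O5. The product should therefore lie above the reactant, and the transition state should be late and resemble that charged product. A late transition state should have the forming carbon-nitrogen bond fairly short and the breaking carbon-oxygen bond appreciably stretched. The forecaster expected the ring to keep both distances somewhat shorter than in an open displacement. The forecaster concluded with a figure for the barrier, a figure for each of the two bonds, and a late transition state.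

Now we turn to the calculation, and we read the drawing once again. On the left C3 is bound to O5. On the right C3 is bound to N2, which carries a formal positive charge, and O5 carries a formal negative one. C7 stays bound to both O5 and N9 on each side.

We need a word on the convention for the energies: what follows is electronic energy at M06-2X/def2-TZVP on geometries from B3LYP-D3(BJ)/def2-SVP in the gas phase wherever nothing else is named, with each barrier counted from the minimum at the reactant end of the path. Between the two drawings, in the calculation, the path has a single stage, and the saddle point carries a single imaginary frequency of 477i cm-1. How high is that pass? The climb comes out as a barrier of 49.8 kcal/mol in electronic energy above the minimum at the reactant end of the path at M06-2X/def2-TZVP//B3LYP-D3(BJ)/def2-SVP in the gas phase. The blind forecast of 42.0 kcal/mol for the barrier in electronic energy above the minimum at the reactant end of the path at M06-2X/def2-TZVP//B3LYP-D3(BJ)/def2-SVP in the gas phase came out 7.8 kcal/mol too low. Next on the board goes a reaction energy of -6.0 kcal/mol in electronic energy between the minima at the two ends of the path at M06-2X/def2-TZVP//B3LYP-D3(BJ)/def2-SVP in the gas phase. The blind forecast that the product would lie above the reactant does not hold at this level.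

Let us take the distances one bond at a time, beginning with the bond that breaks. We start from C3-O5 at 1.43 Å at the reactant end of the path and arrive at C3-O5 at 2.04 Å at the transition state. The forecast of 2.05 Å for C3-O5 came out 0.01 Å too long, which counts as a hit. On the nitrogen side the path ends with C3-N2 at 1.50 Å at the product end of the path, and the top of the pass has C3-N2 at 2.17 Å at the transition state. The forecast of 1.95 Å for C3-N2 came out 0.22 Å too short.

We add a convention for the bonds: by bond order is meant the Wiberg bond order in the IAO basis, by charge the IAO charge, at B3LYP-D3(BJ)/def2-SVP. How far have the bonds come at the top of the pass? The calculation sets C3-N2 with a bond order of 0.37 at the transition state beside C3-O5 with a bond order of 0.42. Within the chain the optimised structure carries C7-O5 with a bond order of 1.39 and C7-N9 with a bond order of 1.55. In terms of progress, C3-N2 has made 39% of its change in bond order, and C3-O5 has made 55% of its change in bond order. On average the two forming and breaking bonds stand at 47% of their change in bond order, and the structure has a synchronicity of 0.83 at the transition state. The blind forecast that the transition state would be late does not hold: the transition state is central.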